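`CC(C)[C:8](=[CH2:2])[CH-:4][N+:6]#[C:5]C`

A methyl group sits on C5 and an isopropyl group on C8 in the reaction `CC(C)[C:8](=[CH2:2])[CH-:4][N+:6]#[C:5]C>>CC(C)[C:8]1=[CH:4][N:6]=[C:5](C)[CH2:2]1`. C8 is the inner carbon of a vinyl unit: it carries a double bond to C2, a methylene end, and a single bond to C4. C4 bears one hydrogen and the formal negative charge, and it is bonded to N6, which bears the formal positive charge and a triple bond to C5. The starting molecule is an open chain with both charges on neighbouring atoms. The chain closes when C5-C2 forms, a new single bond between its two ends. In the same step C5-N6 drops to a double bond, C8-C2 drops to a single bond and C4-C8 rises to a double bond. The product carries no formal charges and holds a five-membered ring with one nitrogen in it.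

This reaction's class has a card (the numbers of one class's reactions, counted together), which rests on 53 reactions of our own computing; each is, as drawn, a 1,5-electrocyclisation of a C-vinyl nitrile ylide; they all start from a nitrile ylide with a prop-1-en-2-yl group on the carbanion carbon and a carbon group on the nitrile carbon, a C-vinyl nitrile ylide with methyl on the nitrile carbon and a group on the inner carbon of the vinyl group or a C-vinyl nitrile ylide with a para-substituted phenyl ring on the nitrile carbon. At ωB97M-V/def2-TZVP//B3LYP-D3(BJ)/def2-SVP in the gas phase, all energies are electronic; a barrier counts from the minimum at the reactant end of the path. Eight of ten barriers of the card lie between 9.1 kcal/mol and 10.8 kcal/mol; the median is 9.9 kcal/mol. Tried on its own members, each left out in turn, the median of the others misses the calculated barrier by 0.6 kcal/mol on the mean; 100% of these estimates lie within two kcal/mol. For this reaction the estimate, the median of the other members, is 9.9 kcal/mol. The calculation on this reaction itself puts the barrier at 10.0 kcal/mol. This barrier lies inside the span in which eight of ten of the card's barriers lie. By 0.1 kcal/mol the estimate is too low: a miss smaller than the card's mean error, 0.6 kcal/mol. At the saddle point, for C5-C2 eight of ten of the card's reactions have 2.43 Å to 2.46 Å, the card estimates 2.45 Å, and the calculation gives 2.45 Å.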